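Take the two bonds at stake in `C[Si-:1](C)[S@@H+:2]Cc1ccccc1F>>C[SiH:1](C)[S:2]Cc1ccccc1F`: Si1-H2 has to be made and S2-H2 has to be broken.

The step drawn here, read from left to right, is a shift of a hydrogen from sulfur to silicon in the Lewis adduct of a silylene with a single thiol molecule, the second half of the insertion into the S-H bond, computed in the gas phase.

Go round the atoms on the left, and count with me. Si1 has three neighbours, the carbons of its two methyl groups and S2, and it bears a formal negative charge. S2 also has three neighbours, Si1, H2 and the methylene carbon of a benzyl group, and it bears a formal positive charge. The ring of that benzyl group has six carbons, and a fluorine stands on the ring carbon next to the one that holds the methylene.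

Now go to the right. Si1 has four neighbours there, the same three and the former H2; S2 has two, Si1 and the methylene carbon; both formal charges are gone. The methyl groups, the ring and its fluorine look alike on both sides. As drawn, H2 is the one atom that changes partner, passing from S2 to Si1, and Si1 and S2 stay joined throughout. You now have the whole change as the drawing gives it; the height of the barrier and the place of the transition state are what it leaves open.

The setting, unless another is named: electronic energy, B3LYP-D3(BJ)/def2-SVP, the gas phase, with a barrier measured from the minimum at the reactant end of the path. The charges are IAO charges and the bond orders are of Wiberg's kind, in the IAO basis.

Now to the path itself, with your eye on Si1-H2 and S2-H2: the point at 4% of the stretch of the path in which the bonds change has an electronic energy at B3LYP-D3(BJ)/def2-SVP in the gas phase of 6.0 kcal/mol above the minimum at the reactant end of the path, with 2.35 Å for Si1-H2 (bond order 0.06), 1.37 Å for S2-H2 (0.91).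

Where does the transition state lie? The transition state lies at 58% of the stretch of the path in which the bonds change.

How high is it? In the calculation this shift has a barrier that comes to 9.8 kcal/mol in electronic energy above the minimum at the reactant end of the path at B3LYP-D3(BJ)/def2-SVP in the gas phase. Beside it stands a barrier that comes to 13.0 kcal/mol in electronic energy above the minimum at the reactant end of the path at ωB97M-V/def2-TZVP//B3LYP-D3(BJ)/def2-SVP in the gas phase.

And how far through their change in bond order do Si1-H2 and S2-H2 stand at the transition state? At the transition state the two forming and breaking bonds stand, on average, at 53% of their change in bond order; under 40% counts as early and over 60% as late, so it is central; the per cent of the stretch measures something else, the place on the way. Along the path the bonds change in one stage.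

Look again at Si1-H2 and S2-H2: the point at 95% of the stretch of the path in which the bonds change has an electronic energy at B3LYP-D3(BJ)/def2-SVP in the gas phase of 2.1 kcal/mol above the minimum at the reactant end of the path, with 1.51 Å for Si1-H2 (bond order 0.84), 2.03 Å for S2-H2 (0.11).

At 95% of that stretch the path is not yet at its end: the energy there lies 54.2 kcal/mol above the minimum at the product end of the path. For the step as a whole, the calculation gives a reaction energy that comes to -52.1 kcal/mol in electronic energy between the minima at the two ends of the path at B3LYP-D3(BJ)/def2-SVP in the gas phase.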